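The question: which bonds change in the step `CO[C:7]1=[C:8](C=O)[CH2:6][S:4](=O)(=O)[CH2:3]1>>CO[C:7]([C:8](C=O)=[CH2:6])=[CH2:3].O=[S:4]=O`, and what barrier does this step carry in the calculation?

Read off the structures, the reactant is a five-membered ring of S4, C3, C7, C8 and C6. S4 is a sulfone sulfur: it bears two doubly bonded oxygens and is bonded in the ring to the methylene carbons C3 and C6. C7 carries a methoxy group, C8 carries a formyl group, and C7 and C8 are joined by the one carbon-carbon double bond of the ring. Each methylene carbon stands next to one end of that double bond: C3 is bonded to C7, and C6 is bonded to C8.

The right side of the arrow holds two species, the open chain `[CH2:6]=[C:8](C=O)[C:7](=[CH2:3])OC` and sulfur dioxide, `O=[S:4]=O`. The sulfur leaves the ring with both of its oxygens, and no new bond to another atom forms at C3 or C6. The four carbons C3, C7, C8 and C6 stay linked in the same sequence, now as a chain. Two bonds break: C6-S4 and C3-S4. C6-C8 rises to a double bond. C7-C3 rises to a double bond. C8-C7 drops to a single bond. The product is a diene with methylene ends at C3 and C6, the methoxy group still on C7 and the formyl group still on C8. The ring double bond has thus given way to two double bonds at the ends of the chain, and all of this is one step.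

Each number in a solvent rests on single points at the gas-phase geometries, in electronic energy at B3LYP-D3(BJ)/def2-SVP, and is set against the gas phase; the barrier is counted from the minimum at the reactant end of the path; up to 0.5 kcal/mol counts as about the same. For this loss of sulfur dioxide, the calculation finds a barrier of 19.8 kcal/mol in the gas phase. For acetonitrile, the conductor-like model raises the barrier by 2.0 kcal/mol; SMD raises it by 2.1 kcal/mol. For toluene, the conductor-like model raises the barrier by 1.2 kcal/mol; SMD raises it by 1.2 kcal/mol. In the conductor-like model the barrier comes out 0.8 kcal/mol higher in acetonitrile than in toluene. C3 and C6 each bear two hydrogens in the reactant and keep them in the diene. By charge is meant the IAO charge. The labelled atoms are the ring carbons C3, C6, C7 and C8 and the sulfur S4; at them C6-S4 and C3-S4 break, C6-C8 and C7-C3 each rise to a double bond, and C8-C7 drops to a single bond. Signs aside, the labelled atoms bear 0.62 e less charge at the transition state than at the reactant end of the path. Of every 100 steps computed alike whose labelled atoms bear over 0.10 e less charge, signs aside, at the transition state, acetonitrile in the conductor-like model lowers the barrier in 31, leaves it about the same in 36 and raises it in 33: this step is one of the 33 with the higher barrier; in SMD acetonitrile raises this step's barrier. On the same geometries the more reliable ωB97M-V/def2-TZVP gives this step a gas-phase barrier of 33.6 kcal/mol.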